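Exam question: in the step `C[O:5][C:6]Cl.CC[SiH3:9]>>CC[SiH2:9][C@H:6](Cl)[O:5]C`, which bonds change, how far has each come at the transition state, and how high is the barrier?

Start with the frontier orbitals of the two molecules, where partner A is `C[O:5][C:6]Cl`, which bears O5 and C6, and partner B is `CC[SiH3:9]`, which bears H9 and Si9. The calculation places the HOMO of partner A at -6.6 eV at B3LYP-D3(BJ)/def2-SVP and the LUMO of partner A at -1.6 eV at B3LYP-D3(BJ)/def2-SVP. For the other molecule it has the HOMO of partner B at -8.3 eV at B3LYP-D3(BJ)/def2-SVP and the LUMO of partner B at 1.0 eV at B3LYP-D3(BJ)/def2-SVP. Which filled orbital faces the nearer empty one? The gap from the HOMO of partner B to the LUMO of partner A at B3LYP-D3(BJ)/def2-SVP, 6.7 eV, is smaller than the gap from the HOMO of partner A to the LUMO of partner B at B3LYP-D3(BJ)/def2-SVP, 7.6 eV.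

As drawn, from left to right, this step is an insertion of a singlet carbene into the Si-H bond of a hydrosilane.

The drawn structures say what has to change. In partner A, C6 carries chlorine and O5 and has two bonds. In partner B, Si9 carries an ethyl group and three hydrogens, and one of these, H9, has to travel from Si9 to C6. Two bonds form, C6-Si9 and C6-H9, and Si9-H9 breaks. Do these changes share one saddle point, and what moves there?

The path has a single stage, and the saddle point has a single imaginary frequency of 451i cm-1. In that mode, C6-H9 makes up 82% of the stretching of the three forming and breaking bonds in the imaginary mode. The optimised structure shows C6-Si9 at 2.08 Å and C6-H9 at 1.77 Å and Si9-H9 at 1.59 Å at the transition state. For comparison, the ends of the path have Si9-H9 measuring 1.49 Å at the reactant end of the path, C6-Si9 measuring 1.91 Å at the product end of the path and C6-H9 measuring 1.10 Å.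

How far has each bond come? The bond orders are of Wiberg's kind, in the IAO basis and the charges are IAO charges, at B3LYP-D3(BJ)/def2-SVP. C6-Si9 stands at 59% of its change in bond order at the transition state, C6-H9 stands at 35% of its change in bond order, and Si9-H9 stands at 40% of its change in bond order. C6-Si9 is further along than C6-H9 at the transition state, and at the transition state, C6-Si9 is further along than Si9-H9. On average the three forming and breaking bonds stand at 45% of their change in bond order at the transition state, and the saddle point is central.

What happens to the charge on silicon? The calculation has Si9 with a charge of 0.62 e at the reactant end of the path and Si9 with a charge of 0.74 e at the transition state.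

How high is the climb? The level is M06-2X/def2-TZVP//B3LYP-D3(BJ)/def2-SVP in the gas phase, the energies are given in electronic energy and a barrier is counted from the separated molecules, unless something else is named. The calculation finds a barrier of 8.2 kcal/mol at M06-2X/def2-TZVP//B3LYP-D3(BJ)/def2-SVP in the gas phase, in electronic energy, above the separated molecules. Where does the step end? The product is `CC[SiH2][C@H](Cl)OC`, with a -62.4 kcal/mol reaction energy at M06-2X/def2-TZVP//B3LYP-D3(BJ)/def2-SVP in the gas phase, in electronic energy, between the separate, relaxed molecules of the two sides.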